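In `C/[N+:2]([CH2-:7])=[CH:5]\C#N.COC[C:4]#[CH:9]>>COC[C:4]1=[CH:9][C@@H:5](C#N)[N:2](C)[CH2:7]1`, the bonds that have to be made are C5-C9 and C7-C4, and no bond between two atoms is lost outright. As drawn, from left to right, this step is a 1,3-dipolar cycloaddition of an azomethine ylide to an alkyne. Two molecules stand on the left. The ylide is a chain of three atoms, C7, N2 and C5, with a formal positive charge on N2 and a formal negative charge on C7, its methylene end. The carbon-nitrogen double bond of this chain is drawn on the side of C5, which bears the cyano group and one hydrogen, and N2 bears a methyl group. The other molecule is a terminal alkyne: C9 carries one hydrogen and C4 carries a methoxymethyl group. Of the two alkyne carbons, C9 is the partner of the cyano-bearing C5, and the substituted C4 is the partner of the methylene end C7. One molecule stands on the right, a five-membered ring of C4, C9, C5, N2 and C7. C9-C4 drops to a double bond, the one carbon-carbon double bond of the ring. The carbon-nitrogen double bond of the ylide has become a single bond, and the formal charges on N2 and C7 are gone, leaving a neutral amine nitrogen in the ring. C5 is a stereocentre in the product, drawn in one configuration. Throughout this class two molecules become one; energies, geometries and harmonic frequencies alike come from B3LYP-D3(BJ)/def2-SVP, gas phase; for both reaction energies the reactant side's energy is taken off the product side's: a difference between the separate, relaxed molecules of the two sides. The electronic reaction energy of this step, -75.1 kcal/mol, becomes -70.3 kcal/mol with zero-point energy: the correction amounts to +4.8 kcal/mol. Zero-point energy is what vibrations hold even at absolute zero; two molecules end as one, so free motion has turned into further vibrations, and the product side holds more zero-point energy. Taking every class together, over 22,029 computed steps in which two molecules become one, none larger than 28 non-hydrogen atoms, the corrections centre on a median of +4.5 kcal/mol, with four in five between +3.4 kcal/mol and +5.6 kcal/mol; so a step of no known class is estimated by its electronic reaction energy plus 4.5 kcal/mol, with 1.1 kcal/mol as the margin. That margin comes from the classes counted, most of them cycloadditions, and holds less often outside them. Set apart as this class, 482 counted steps show a median correction of +4.8 kcal/mol, with +4.2 kcal/mol to +5.8 kcal/mol for four in five; the step told here stands inside that range. Knowing the class sharpens the estimate: add 4.8 kcal/mol to the electronic reaction energy of a further step to reach the one with zero-point energy, margin 1.0 kcal/mol (how far that range reaches from its median); the two margins come from how far the corrections scatter; the error of the level itself is in neither. On this step, by the count of molecules alone, -75.1 kcal/mol plus 4.5 kcal/mol gives -70.6 kcal/mol, 0.3 kcal/mol from the computed -70.3 kcal/mol: inside the count's margin of 1.1 kcal/mol. With the class's median, -75.1 kcal/mol plus 4.8 kcal/mol, the estimate for this step, -70.3 kcal/mol, meets the computed value to the tenth; on this step the class's rule is the closer of the two.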